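The question is what barrier and what reaction energy each level of theory gives for the step `COc1ccc([N+:8]([BH3-:3])=[C:6](C)C)cc1>>COc1ccc([N:8]([BH2:3])[CH:6](C)C)cc1`, and how far each barrier lies from the one at the level of the geometry.

The bond H3-C6 has to form and the bond B3-H3 has to break, while C6-N8, drawn double on the left, drops to a single bond. The step drawn here, read from left to right, is a hydride shift from boron to carbon in the Lewis adduct of a borane and an imine. The step starts from the Lewis adduct of the borane and the imine, and the B-N bond stays; this calculation treats that adduct alone, in the gas phase.

Read from the structures, N8 carries the benzene ring with its methoxy group, the boron atom B3 and the carbon atom C6, and C6 bears two methyl groups. The formal charges on the left stand on N8, positive, and on B3, negative; the right side shows none. B3 carries three hydrogens on the left and two on the right, and on the right C6 has gained H3. So one hydrogen travels between two atoms that are both bonded to N8.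

The saddle point of this shift and the minima on both sides were optimised at B3LYP-D3(BJ)/def2-SVP, and every other level here is a single point on those geometries. How high is the barrier at that level? What do the other levels give for this same saddle point, and what for the energy of the whole step? How far does each barrier lie from the one at the geometry's own level?

Barriers are counted from the reactant at its lowest located minimum; unless something else is named they are given in electronic energy, in the gas phase, at B3LYP-D3(BJ)/def2-SVP. The passage of H3 from B3 to C6 has a barrier in electronic energy above the reactant at its lowest located minimum at B3LYP-D3(BJ)/def2-SVP in the gas phase that comes to 26.4 kcal/mol. Next in line, on the same structures, the step has a barrier in electronic energy above the reactant at its lowest located minimum at B3LYP-D3(BJ)/def2-TZVP//B3LYP-D3(BJ)/def2-SVP in the gas phase that comes to 26.6 kcal/mol. A change of functional on the basis set of the geometry brings a barrier in electronic energy above the reactant at its lowest located minimum at PBE0-D3(BJ)/def2-SVP//B3LYP-D3(BJ)/def2-SVP in the gas phase that comes to 24.6 kcal/mol. The third functional comes with two basis sets, and the first of them yields a barrier in electronic energy above the reactant at its lowest located minimum at M06-2X/6-31G(d)//B3LYP-D3(BJ)/def2-SVP in the gas phase that comes to 26.0 kcal/mol. The second yields a barrier in electronic energy above the reactant at its lowest located minimum at M06-2X/6-311+G(d,p)//B3LYP-D3(BJ)/def2-SVP in the gas phase that comes to 25.5 kcal/mol.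

Now the step as a whole, from the adduct on the left to the molecule on the right. The geometry's own level gives a reaction energy in electronic energy between the separate, relaxed molecules of the two sides at B3LYP-D3(BJ)/def2-SVP in the gas phase that comes to -23.9 kcal/mol. The next level in the same order brings a reaction energy in electronic energy between the separate, relaxed molecules of the two sides at B3LYP-D3(BJ)/def2-TZVP//B3LYP-D3(BJ)/def2-SVP in the gas phase that comes to -22.5 kcal/mol. The change of functional brings a reaction energy in electronic energy between the separate, relaxed molecules of the two sides at PBE0-D3(BJ)/def2-SVP//B3LYP-D3(BJ)/def2-SVP in the gas phase that comes to -23.8 kcal/mol. The third functional yields a reaction energy in electronic energy between the separate, relaxed molecules of the two sides at M06-2X/6-31G(d)//B3LYP-D3(BJ)/def2-SVP in the gas phase that comes to -25.9 kcal/mol on its first basis set. On its second it yields a reaction energy in electronic energy between the separate, relaxed molecules of the two sides at M06-2X/6-311+G(d,p)//B3LYP-D3(BJ)/def2-SVP in the gas phase that comes to -26.4 kcal/mol.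

There remains each barrier against the one at the geometry's own level, in the same order of levels. For the first of the other levels, going from B3LYP-D3(BJ)/def2-SVP to B3LYP-D3(BJ)/def2-TZVP//B3LYP-D3(BJ)/def2-SVP, in electronic energy in the gas phase, moves the barrier, counted from the reactant at its lowest located minimum, by 0.2 kcal/mol, which counts as about the same. For the next, going from B3LYP-D3(BJ)/def2-SVP to PBE0-D3(BJ)/def2-SVP//B3LYP-D3(BJ)/def2-SVP, in electronic energy in the gas phase, lowers the barrier, counted from the reactant at its lowest located minimum, by 1.8 kcal/mol. Then, going from B3LYP-D3(BJ)/def2-SVP to M06-2X/6-31G(d)//B3LYP-D3(BJ)/def2-SVP, in electronic energy in the gas phase, moves the barrier, counted from the reactant at its lowest located minimum, by 0.4 kcal/mol, which counts as about the same. Lastly, going from B3LYP-D3(BJ)/def2-SVP to M06-2X/6-311+G(d,p)//B3LYP-D3(BJ)/def2-SVP, in electronic energy in the gas phase, moves the barrier, counted from the reactant at its lowest located minimum, by 0.9 kcal/mol, which counts as about the same.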